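What happens when this bicyclic compound gives up its two nitrogens, how high is the barrier, and do its two carbon-nitrogen bonds let go together?

Let us start with what sits where in the drawing: `O=C(C1CC1)[C@H]1C[C@H:4]2[CH:6]=[CH:3][C@@H:8]1[N:5]=[N:9]2>>O=C(C1CC1)[C@H]1C[CH:4]=[CH:6][CH:3]=[CH:8]1.[N:9]#[N:5]`. The reactant has a six-membered carbon ring, and a bridge of two nitrogens spans it. N5 sits on C8 and N9 sits on C4, and N5 and N9 share a double bond. C3 and C6 share the ring's one double bond, with C3 next to C8 and C6 next to C4. The ring carbon beside C8 carries the ketone group with its cyclopropyl ring. The carbon beside C4 is a methylene. On the right of the arrow stand a ring with two double bonds and a molecule of dinitrogen.

As drawn, from left to right, this step is a retro-Diels-Alder loss of dinitrogen from the bicyclic adduct of an azine and an alkene.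

Reading across the arrow, C4-N9 and N5-C8 break. C4-C6 rises to a double bond, C8-C3 rises to a double bond, N5-N9 rises to a triple bond, and C3-C6 drops to a single bond.

What would one expect from these structures alone? Six electrons would move in a closed loop, so one would expect a single concerted event through one transition state. No intermediate was expected on that route. The forecaster reasoned that loss of dinitrogen would release a great deal of energy. This strongly downhill step should reach its transition state after limited stretching of the breaking bonds, and that transition state should sit early on the path. The forecaster reasoned from this that the barrier would stay below that of a generic ring opening. The forecaster reasoned that the acyl group beside C8 would ease the loosening of N5-C8. That bond should run slightly ahead of C4-N9, although both should belong to one pericyclic loop.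

Now for what the calculation finds. What follows is electronic energy at B3LYP-D3(BJ)/def2-SVP in the gas phase, with each barrier counted from the minimum at the reactant end of the path, wherever nothing else is named. Bond orders are Wiberg bond orders in the IAO basis.

How high is the climb? The calculation gives a barrier that comes to 10.1 kcal/mol in electronic energy above the minimum at the reactant end of the path at ωB97M-V/def2-TZVP//B3LYP-D3(BJ)/def2-SVP in the gas phase. Beside it stands a barrier that comes to 6.5 kcal/mol in electronic energy above the minimum at the reactant end of the path at B3LYP-D3(BJ)/def2-SVP in the gas phase. The blind forecast of 20.0 kcal/mol for the barrier in electronic energy above the minimum at the reactant end of the path at B3LYP-D3(BJ)/def2-SVP in the gas phase came out 13.5 kcal/mol too high.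

Where on the path does the transition state lie? The transition state comes at 25% of the stretch of the path in which the bonds change. On the question of position, the blind forecast that the transition state would be early holds: early or late is judged here by the bond orders: on average the two breaking bonds have come 36% of their way at the transition state (early under 40%, late over 60%), which makes it early; the place on the way, in per cent of the stretch, is a second measure.

Do the two carbon-nitrogen bonds change together or one after the other? The blind forecast that N5-C8 would change before C4-N9 along the path does not hold: along the path N5-C8 and C4-N9 change together. In numbers, C4-N9 reaches half of its change at 35% of the stretch of the path in which the bonds change, and N5-C8 reaches half of its change at 34% of that stretch.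

As for the shape of the path, the blind forecast that the path would run in one stage holds: the path has a single stage.

Two places on the path show C4-N9 and N5-C8 themselves. 51% into the stretch of the path in which the bonds change, the electronic energy at B3LYP-D3(BJ)/def2-SVP in the gas phase stands at 2.6 kcal/mol below the minimum at the reactant end of the path; C4-N9 is 2.06 Å long (bond order 0.27), N5-C8 is 2.07 Å long (0.26). Then, 100% into that stretch the energy stands at -25.2 kcal/mol; C4-N9 is 2.55 Å long (bond order 0.05), N5-C8 is 2.51 Å long (0.05).

The path goes on beyond the point at 100% of that stretch: the energy there is still 11.0 kcal/mol above the minimum at the product end of the path. The step has a reaction energy of -36.2 kcal/mol in electronic energy between the minima at the two ends of the path at B3LYP-D3(BJ)/def2-SVP in the gas phase.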